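How high is the barrier for this step, `CC[C:1]#[N+:2][O-:3].COC[C:8]#[CH:6]>>CC[c:1]1[n:2][o:3][cH:6][c:8]1COC`, and what does its transition state look like?

On seeing these structures, the forecaster thought that the terminal carbon C1 and the terminal oxygen O3 of one molecule would add across the triple bond of the other in one transition state. As drawn, from left to right, this step is a 1,3-dipolar cycloaddition of a nitrile oxide to an alkyne. Partner A is `CC[C:1]#[N+:2][O-:3]`, which bears C1, N2 and O3, and partner B is `[CH:6]#[C:8]COC`, which bears C6 and C8. In the product C1 is bonded to C8 and O3 is bonded to C6, so a five-membered ring closes. C1 carries the ethyl group, C8 carries the methoxymethyl group and C6 carries a hydrogen.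

Let us follow the forecast from there. The forecaster reasoned that two pi bonds would be traded for two sigma bonds. It expected the new ring to bring a strong release of energy. The forecaster reasoned that C1 would have to approach the more substituted alkyne carbon. It expected this orientation to raise the barrier above that of the simplest nitrile oxide and alkyne. The forecaster thought that the larger orbital coefficient on C6 would be poorly matched with C1. It judged that the ethyl group and the ether oxygen would change the barrier only slightly. It guessed a value for the barrier from these points.

Next came the two forming bonds. The forecaster mistakenly reasoned that the oxygen end of the dipole would be the poorer nucleophile toward the alkyne, though in a nitrile oxide the oxygen is the nucleophilic end. It expected the carbon end to overlap better, and it expected C1-C8 to be the shorter forming bond, with O3-C6 the longer. The forecaster concluded that the transition state would lie early, since the step should release much energy and the forming bonds should still be long.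

Now to the calculation. The path has a single stage. At the transition state the reacting atoms form a ring of five atoms. The optimised structure has C1-C8 measuring 2.24 Å at the transition state, and the forecast of 2.25 Å for C1-C8 proved 0.01 Å too long, which counts as a hit. On the oxygen side it has O3-C6 measuring 2.28 Å. The forecast of 2.40 Å for O3-C6 proved 0.12 Å too long, which counts as a hit. For scale, the finished ring has C1-C8 measuring 1.44 Å at the product end of the path and O3-C6 measuring 1.34 Å.

How far have the bonds come at that point? Charges are IAO charges and bond orders are Wiberg bond orders in the IAO basis, at B3LYP-D3(BJ)/def2-SVP. The bond order of C1-C8 at the transition state, 0.26, and that of O3-C6, 0.22, are about the same. Within the partners the optimised structure shows an N2-O3 bond order of 1.40 at the transition state, a C1-N2 bond order of 2.14 and a C8-C6 bond order of 2.60. C1-C8 has covered 22% of the way to its product bond order, and O3-C6 has covered 19% of the way to its product bond order. The two forming bonds have made 20% of their change in bond order on average. As to the position along the path, the blind forecast that the transition state would be early holds: this is an early transition state.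

That leaves the energies. Unless something else is named, an energy here is an electronic energy at ωB97M-V/def2-TZVP on geometries from B3LYP-D3(BJ)/def2-SVP in the gas phase and a barrier is counted from the separated molecules. The whole step comes to a reaction energy of -84.5 kcal/mol at ωB97M-V/def2-TZVP//B3LYP-D3(BJ)/def2-SVP in the gas phase, in electronic energy, between the separate, relaxed molecules of the two sides. Turning to the frontier orbitals of the two partners, the gap from the HOMO of partner A to the LUMO of partner B at B3LYP-D3(BJ)/def2-SVP, 7.4 eV, is smaller than the gap from the HOMO of partner B to the LUMO of partner A at B3LYP-D3(BJ)/def2-SVP, 7.9 eV. Bringing the partners into their transition-state shapes takes an electronic distortion energy of partner A of 17.1 kcal/mol at B3LYP-D3(BJ)/def2-SVP in the gas phase. Partner B needs an electronic distortion energy of partner B of 7.3 kcal/mol at B3LYP-D3(BJ)/def2-SVP in the gas phase. Against these stands an electronic interaction energy of -16.0 kcal/mol between the two distorted partners at the transition state at B3LYP-D3(BJ)/def2-SVP in the gas phase. The 17.1 kcal/mol of electronic energy to distort partner A, the 7.3 kcal/mol of electronic energy to distort partner B and the electronic interaction energy of -16.0 kcal/mol between them add up to the barrier of 8.4 kcal/mol in electronic energy above the separated molecules at B3LYP-D3(BJ)/def2-SVP in the gas phase. The climb from the separated molecules comes out as a 13.7 kcal/mol barrier at ωB97M-V/def2-TZVP//B3LYP-D3(BJ)/def2-SVP in the gas phase, in electronic energy, above the separated molecules. The blind forecast of 13.5 kcal/mol for the barrier in electronic energy above the separated molecules at ωB97M-V/def2-TZVP//B3LYP-D3(BJ)/def2-SVP in the gas phase proved 0.2 kcal/mol too low, which counts as a hit.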